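`CC[C@@H:7]([CH2:9][CH:6]=[CH2:2])[CH:5]=[CH2:4]`

I start with the ring of reacting atoms at the saddle point: six atoms, C2, C6, C9, C7, C5 and C4, in the step `CC[C@@H:7]([CH2:9][CH:6]=[CH2:2])[CH:5]=[CH2:4]>>CC/[CH:7]=[CH:5]/[CH2:4][CH2:2][CH:6]=[CH2:9]`. The shape there is a chair. Now I read the two sides. C2 and C4 are the terminal carbons of the two double bonds in the reactant. C7 bears C5, C9 and an ethyl group. C2-C4 forms. C9-C7 breaks. C6-C9 rises to a double bond. C7-C5 rises to a double bond. C2-C6 drops to a single bond. C5-C4 drops to a single bond. As drawn, from left to right, this step is a Cope rearrangement.

I fix the geometries next. The saddle point and the minima on both sides were optimised at B3LYP-D3(BJ)/def2-SVP. Every other level here is a single point on those geometries. That leaves me three questions. How high is the barrier at each level? How far does it differ from the barrier at the geometry's own level? What is the reaction energy at each level? Energies come in now. Unless something else is named, an energy here is an electronic energy at B3LYP-D3(BJ)/def2-SVP in the gas phase and a barrier is counted from the reactant at its lowest located minimum.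

I take the shifts before the barriers. I begin with B3LYP/6-31G(d). From B3LYP-D3(BJ)/def2-SVP to B3LYP/6-31G(d)//B3LYP-D3(BJ)/def2-SVP the barrier, counted from the reactant at its lowest located minimum, rises by 1.4 kcal/mol; both barriers are in electronic energy in the gas phase. I write that down and move on. Then comes PBE0-D3(BJ)/def2-TZVP, a different functional with a different basis set. From B3LYP-D3(BJ)/def2-SVP to PBE0-D3(BJ)/def2-TZVP//B3LYP-D3(BJ)/def2-SVP the barrier, counted from the reactant at its lowest located minimum, moves by 0.9 kcal/mol: the two values count as about the same; both barriers are in electronic energy in the gas phase. One level remains, ωB97X-D/def2-SVP, with the basis set of the geometry's own level. From B3LYP-D3(BJ)/def2-SVP to ωB97X-D/def2-SVP//B3LYP-D3(BJ)/def2-SVP the barrier, counted from the reactant at its lowest located minimum, rises by 6.3 kcal/mol; both barriers are in electronic energy in the gas phase.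

Now the barriers themselves, with the geometry's own level at the head and the others in the same order. With the saddle point and the minima on both sides kept as optimised at B3LYP-D3(BJ)/def2-SVP, the barrier in electronic energy above the reactant at its lowest located minimum in the gas phase comes to 31.4 kcal/mol at B3LYP-D3(BJ)/def2-SVP, 32.8 kcal/mol at B3LYP/6-31G(d), 32.3 kcal/mol at PBE0-D3(BJ)/def2-TZVP and 37.7 kcal/mol at ωB97X-D/def2-SVP.

That settles the barriers, and I turn to the two ends of the step. The reaction energies go in the same order. The calculation gives a reaction energy of -1.6 kcal/mol between the reactant and the product, each at its lowest located minimum, in electronic energy at B3LYP-D3(BJ)/def2-SVP in the gas phase. Next I write down a reaction energy of -3.4 kcal/mol between the reactant and the product, each at its lowest located minimum, in electronic energy at B3LYP/6-31G(d)//B3LYP-D3(BJ)/def2-SVP in the gas phase. Then comes a reaction energy of -1.8 kcal/mol between the reactant and the product, each at its lowest located minimum, in electronic energy at PBE0-D3(BJ)/def2-TZVP//B3LYP-D3(BJ)/def2-SVP in the gas phase. The list closes with a reaction energy of -1.3 kcal/mol between the reactant and the product, each at its lowest located minimum, in electronic energy at ωB97X-D/def2-SVP//B3LYP-D3(BJ)/def2-SVP in the gas phase.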